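I start with what is drawn. The reactant is `CC(C)(C)O/[CH:8]=[CH:2]\[CH2:9][O:4][CH:5]=[CH2:3]`. C8 carries the tert-butoxy group and is doubly bonded to C2. C2 is joined to the methylene carbon C9. C9 hangs on O4. O4 sits on C5, and C5 is doubly bonded to the terminal methylene carbon C3. An allyl part and a vinyl part, then, linked through one oxygen.

The product is `CC(C)(C)O[C@@H:8]([CH2:3][CH:5]=[O:4])[CH:2]=[CH2:9]`. I go through the bonds one by one. C3-C8 forms. O4-C9 breaks. C5-O4 rises to a double bond, and an aldehyde group appears. C9-C2 rises to a double bond, and a terminal vinyl group appears. C3-C5 drops to a single bond. C2-C8 drops to a single bond. C8 keeps its tert-butoxy group and becomes a stereocentre.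

At the saddle point the reacting atoms form a ring of six atoms, in a chair shape. The saddle point and the minima on both sides were optimised at B3LYP-D3(BJ)/def2-SVP. Every other level is a single point on those geometries.

Now I need energies, and I fix the convention: barriers are counted from the reactant at its lowest located minimum; unless something else is named they are given in electronic energy, in the gas phase, at B3LYP-D3(BJ)/def2-SVP.

What is open? How high is the barrier? By how much does the number differ when I name another level?

I take the shifts before the barriers. I begin with the level whose name lacks the dispersion term: in electronic energy in the gas phase, the change from B3LYP-D3(BJ)/def2-SVP to B3LYP/def2-SVP//B3LYP-D3(BJ)/def2-SVP raises the barrier, counted from the reactant at its lowest located minimum, by 4.7 kcal/mol. Next comes the level with the other name: in electronic energy in the gas phase, the change from B3LYP-D3(BJ)/def2-SVP to ωB97X-D/def2-SVP//B3LYP-D3(BJ)/def2-SVP raises the barrier, counted from the reactant at its lowest located minimum, by 7.2 kcal/mol.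

Now the barriers themselves, levels in the same order. As computed, on the geometries optimised at B3LYP-D3(BJ)/def2-SVP, the saddle point's and those of the minima on both sides, the barrier in electronic energy above the reactant at its lowest located minimum in the gas phase comes to 27.1 kcal/mol at B3LYP-D3(BJ)/def2-SVP, 31.8 kcal/mol at B3LYP/def2-SVP and 34.4 kcal/mol at ωB97X-D/def2-SVP.

That leaves the reaction energy, level by level. For the geometry's own level the calculation finds a reaction energy of -11.9 kcal/mol in electronic energy between the separate, relaxed molecules of the two sides at B3LYP-D3(BJ)/def2-SVP in the gas phase. The second level has a reaction energy of -9.1 kcal/mol in electronic energy between the separate, relaxed molecules of the two sides at B3LYP/def2-SVP//B3LYP-D3(BJ)/def2-SVP in the gas phase. The third yields a reaction energy of -13.7 kcal/mol in electronic energy between the separate, relaxed molecules of the two sides at ωB97X-D/def2-SVP//B3LYP-D3(BJ)/def2-SVP in the gas phase.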